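Faced with the reaction `COC[C:8]1=[CH:6][C@H:4]2O[C@@H:5]1[CH:7]=[CH:3]2>>COC[C:8]#[CH:6].o1[cH:4][cH:3][cH:7][cH:5]1`, the forecaster thought first of the bridge of C6 and C8 leaving the bicycle as one unit. As drawn, from left to right, this step is a retro-Diels-Alder loss of an alkyne from a 7-oxanorbornadiene to a furan.

The reactant has two bridgeheads, C4 and C5. Three bridges join them: the oxygen, the pair C3 and C7, and the pair C6 and C8. The methoxymethyl group stands on C8. The oxygen bridge closes two five-membered rings. As drawn, C4-C6 and C5-C8 break, C8-C6 rises to a triple bond, C4-C3 and C7-C5 rise to double bonds, and C3-C7 drops to a single bond. The carbons C6 and C8 leave with the methoxymethyl group as `C#CCOC`, and the ring with the oxygen remains as `c1ccoc1`.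

The forecaster expected a strong driving force from opening the bicyclic skeleton and from gaining the furan ring. It reasoned that adducts of furan were fragile, so the barrier should be lower than for skeletons of a sturdier kind. The forecaster judged the two breaking bonds nearly equivalent. It thought the methoxymethyl group on C8 a weak perturbation. Any partial radical or charge should sit slightly better at C8, so C5-C8 should stretch a little beyond C4-C6. Both bonds should be clearly stretched at the saddle point, with the fragments still unseparated. With the bonds so lengthened and the furan ring only partly formed, the saddle point should lie in the middle of the path.

How high is the climb? For the energies, unless something else is named, an energy here is an electronic energy at ωB97M-V/def2-TZVP on geometries from B3LYP-D3(BJ)/def2-SVP in the gas phase, and a barrier is counted from the minimum at the reactant end of the path. The calculation gives a 39.9 kcal/mol barrier in electronic energy above the minimum at the reactant end of the path at ωB97M-V/def2-TZVP//B3LYP-D3(BJ)/def2-SVP in the gas phase. The blind forecast of 30.0 kcal/mol for the barrier in electronic energy above the minimum at the reactant end of the path at ωB97M-V/def2-TZVP//B3LYP-D3(BJ)/def2-SVP in the gas phase lies 9.9 kcal/mol under the calculated value. For the whole step the computed balance is a reaction energy of 11.6 kcal/mol in electronic energy between the minima at the two ends of the path at ωB97M-V/def2-TZVP//B3LYP-D3(BJ)/def2-SVP in the gas phase. The step is uphill between these minima, so the forecast of a strong driving force does not hold in electronic energy at this level.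

How far do the two breaking bonds stretch? The optimised structures have C4-C6 measuring 1.55 Å at the reactant end of the path and C4-C6 measuring 2.10 Å at the transition state. The forecast of 2.15 Å for C4-C6 is 0.05 Å longer than the calculated value and counts as a hit. The bond to the substituted carbon starts as C5-C8 measuring 1.56 Å at the reactant end of the path and reaches C5-C8 measuring 2.19 Å at the transition state. The forecast of 2.25 Å for C5-C8 is 0.06 Å longer than the calculated value and counts as a hit. C5-C8 at the transition state, 2.19 Å, is longer than C4-C6, 2.10 Å.

What of the electrons in these bonds? Here the bond orders are of Wiberg's kind, in the IAO basis and the charges are IAO charges, at B3LYP-D3(BJ)/def2-SVP. The two bonds on their way out carry a bond order of 0.42 for C4-C6 at the transition state and a bond order of 0.37 for C5-C8. Around the ring the calculation has a bond order of 1.29 for C4-C3, a bond order of 1.31 for C7-C5 and a bond order of 1.56 for C3-C7. The departing pair of carbons shows a bond order of 2.40 for C8-C6.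

How far has the change gone at the saddle point? C4-C6 stands at 57% of its change in bond order, and C5-C8 stands at 61% of its change in bond order. On average the two breaking bonds stand at 59% of their change in bond order. Along the path the bonds change in one stage. As to the place of the saddle point on the path, the blind forecast that the transition state would be central holds: the transition state is central.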